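`C[Si](C)(C)[C@@:6]1(C)[CH2:4][C:9](=O)[CH2:7]1`

You have two bonds to break in this step, C4-C6 and C7-C9, and here is the whole change as drawn: `C[Si](C)(C)[C@@:6]1(C)[CH2:4][C:9](=O)[CH2:7]1>>C[Si](C)(C)[C:6](C)=[CH2:7].O=[C:9]=[CH2:4]`. The step drawn here, read from left to right, is a [2+2] cycloreversion of a cyclobutanone to a ketene and an alkene.

Read the left-hand side with me. What kind of ring do you see? It is a four-membered ring with a carbonyl group in it. Going round it, you meet C6, C4, C9 and C7. C9 carries the carbonyl oxygen, while C4 and C7 are methylene carbons. C6 bears a methyl group and a trimethylsilyl group, and both of them stay on C6 in the product alkene. Now the right-hand side. C4-C9 rises to a double bond in the ketene, and C6-C7 rises to a double bond in the alkene.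

What do you want to find out? Do the two breaking bonds go in the same moment, or does one run ahead? How high is the pass, and where does the step end?

Begin with the reactant, where the optimised structure has C4-C6 measuring 1.57 Å at the reactant end of the path and C7-C9 measuring 1.53 Å. Move on to the transition state, and the calculation shows 2.63 Å for C4-C6 and 1.70 Å for C7-C9 at the transition state.

For the next question you need one definition. By bond order is meant the Wiberg bond order in the IAO basis, by charge the IAO charge, at B3LYP-D3(BJ)/def2-SVP. How far has each bond come? C4-C6 stands at 72% of its change in bond order at the transition state, and C7-C9 stands at 30% of its change in bond order. The bond order of C4-C6 at the transition state, 0.27, is smaller than that of C7-C9, 0.67. Turn to C4-C9 and C6-C7, and you find a C4-C9 bond order of 1.44 at the transition state and a C6-C7 bond order of 1.25.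

Where does this point lie between the two ends? On average the two breaking bonds stand at 51% of their change in bond order, and the transition state is central. What about the sequence? Along the path C4-C6 changes before C7-C9, and the path has a single stage.

What happens to the charge at the two ends of C4-C6? The calculation sets a charge of -0.31 e on C4 at the reactant end of the path beside a charge of -0.41 e on C4 at the transition state. At the other end it sets a charge of -0.22 e on C6 at the reactant end of the path beside a charge of -0.11 e on C6 at the transition state.

Now you are ready for the energies, so how high is the climb? What follows is electronic energy at ωB97M-V/def2-TZVP on geometries from B3LYP-D3(BJ)/def2-SVP in the gas phase wherever nothing else is named, with each barrier counted from the minimum at the reactant end of the path. The step comes out with a 49.7 kcal/mol barrier in electronic energy above the minimum at the reactant end of the path at ωB97M-V/def2-TZVP//B3LYP-D3(BJ)/def2-SVP in the gas phase. And where does it end? The path closes with a reaction energy of 21.2 kcal/mol in electronic energy between the minima at the two ends of the path at ωB97M-V/def2-TZVP//B3LYP-D3(BJ)/def2-SVP in the gas phase.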